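Start with the ring in which the bonds change, and read it off the reaction as drawn: `C/[N+:8]([O-:1])=[CH:9]/c1ccc(Cl)cc1.CS[C:7]#[C:5]C>>CS[C:7]1=[C:5](C)[O:1][N:8](C)[C@H:9]1c1ccc(Cl)cc1`. At the saddle point the reacting atoms O1, N8, C9, C7 and C5 form a ring of five atoms. The step drawn here, read from left to right, is a 1,3-dipolar cycloaddition of a nitrone to an alkyne.

What can you see in the structures alone? C9-C7 is a new bond, and O1-C5 is the other new bond, the one that closes the ring. C9-N8 drops to a single bond. C7-C5 is a triple bond on the left and a double bond on the right. C7 carries the methylthio group and C5 a methyl group, while N8 keeps its methyl group and C9 its chlorophenyl ring.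

Where does the geometry come from? The saddle point and the minima on both sides were optimised at B3LYP-D3(BJ)/def2-SVP, and every other level you meet here is a single point on those geometries. Two questions stay open for you. How high is the barrier, and how far does its value shift from level to level? Take the levels by name, one functional after another, one basis set after another.

Before any number, unless the sentence names something else, read every energy as electronic energy at B3LYP-D3(BJ)/def2-SVP in the gas phase and every barrier as measured from the separated molecules. The calculation starts you off with a barrier that comes to 8.6 kcal/mol in electronic energy above the separated molecules at B3LYP-D3(BJ)/def2-SVP in the gas phase. For the step as a whole you have a -47.8 kcal/mol reaction energy in electronic energy between the separate, relaxed molecules of the two sides at B3LYP-D3(BJ)/def2-SVP in the gas phase.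

What if you change only the basis set? You then get a barrier that comes to 8.1 kcal/mol in electronic energy above the separated molecules at B3LYP-D3(BJ)/6-31G(d)//B3LYP-D3(BJ)/def2-SVP in the gas phase. Beside it stands a -49.1 kcal/mol reaction energy in electronic energy between the separate, relaxed molecules of the two sides at B3LYP-D3(BJ)/6-31G(d)//B3LYP-D3(BJ)/def2-SVP in the gas phase. In electronic energy in the gas phase, the change from B3LYP-D3(BJ)/def2-SVP to B3LYP-D3(BJ)/6-31G(d)//B3LYP-D3(BJ)/def2-SVP moves the barrier, counted from the separated molecules, by 0.5 kcal/mol: the two values count as about the same.

And if you keep the basis set of the geometry and swap only the functional? Here the calculation has a barrier that comes to 7.6 kcal/mol in electronic energy above the separated molecules at PBE0-D3(BJ)/def2-SVP//B3LYP-D3(BJ)/def2-SVP in the gas phase. The step carries a -55.0 kcal/mol reaction energy in electronic energy between the separate, relaxed molecules of the two sides at PBE0-D3(BJ)/def2-SVP//B3LYP-D3(BJ)/def2-SVP in the gas phase. In electronic energy in the gas phase, the change from B3LYP-D3(BJ)/def2-SVP to PBE0-D3(BJ)/def2-SVP//B3LYP-D3(BJ)/def2-SVP moves the barrier, counted from the separated molecules, by 1.0 kcal/mol: the two values count as about the same.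

Now take a level that differs in functional and in basis set. You find a barrier that comes to 12.9 kcal/mol in electronic energy above the separated molecules at M06-2X/6-311+G(d,p)//B3LYP-D3(BJ)/def2-SVP in the gas phase. With it comes a -49.1 kcal/mol reaction energy in electronic energy between the separate, relaxed molecules of the two sides at M06-2X/6-311+G(d,p)//B3LYP-D3(BJ)/def2-SVP in the gas phase. In electronic energy in the gas phase, the change from B3LYP-D3(BJ)/def2-SVP to M06-2X/6-311+G(d,p)//B3LYP-D3(BJ)/def2-SVP raises the barrier, counted from the separated molecules, by 4.3 kcal/mol.

Two levels remain, and they share a functional and differ in basis set. The first of them yields a barrier that comes to 14.6 kcal/mol in electronic energy above the separated molecules at ωB97X-D/6-311+G(d,p)//B3LYP-D3(BJ)/def2-SVP in the gas phase. It pairs this with a -48.8 kcal/mol reaction energy in electronic energy between the separate, relaxed molecules of the two sides at ωB97X-D/6-311+G(d,p)//B3LYP-D3(BJ)/def2-SVP in the gas phase. In electronic energy in the gas phase, the change from B3LYP-D3(BJ)/def2-SVP to ωB97X-D/6-311+G(d,p)//B3LYP-D3(BJ)/def2-SVP raises the barrier, counted from the separated molecules, by 6.0 kcal/mol.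

The second yields a barrier that comes to 16.6 kcal/mol in electronic energy above the separated molecules at ωB97X-D/def2-TZVP//B3LYP-D3(BJ)/def2-SVP in the gas phase. Its companion is a -46.5 kcal/mol reaction energy in electronic energy between the separate, relaxed molecules of the two sides at ωB97X-D/def2-TZVP//B3LYP-D3(BJ)/def2-SVP in the gas phase. In electronic energy in the gas phase, the change from B3LYP-D3(BJ)/def2-SVP to ωB97X-D/def2-TZVP//B3LYP-D3(BJ)/def2-SVP raises the barrier, counted from the separated molecules, by 8.0 kcal/mol.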